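In `C[N+:3](C)([O-:9])[CH2:7][CH:4](CC#N)CC#N>>C[N:3](C)[OH:9].N#CC[C:4](CC#N)=[CH2:7]` three drawn bonds have to change: H4-O9 forms, while H4-C4 and C7-N3 break. C4 and C7 stay joined on both sides of the arrow, and in `[CH2:7]=[C:4](CC#N)CC#N` C4-C7 rises to a double bond. On the left, O9 carries a negative formal charge and N3 a positive one; in `CN(C)O` both atoms are neutral. C4 keeps its two cyanomethyl groups throughout.

The step drawn here, read from left to right, is a Cope elimination.

What has to be known before any barrier is quoted? The origin of the structures comes ahead of everything else: the saddle point and the minima on both sides were optimised at B3LYP-D3(BJ)/def2-SVP in the gas phase, and every other level named here is a single point on those geometries. Two questions remain open. How high is the barrier for this step? And how far does that number differ from level to level?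

One convention has to stand in place: unless something else is named, barriers are counted from the reactant at its lowest located minimum and given in electronic energy, in the gas phase, at B3LYP-D3(BJ)/def2-SVP. For the step as drawn, the calculation finds a barrier that comes to 18.7 kcal/mol in electronic energy above the reactant at its lowest located minimum at B3LYP-D3(BJ)/def2-SVP in the gas phase. Is that figure tied to its level? The first level to test shares the basis set of the optimisation, and on the same structures it gives a barrier that comes to 21.6 kcal/mol in electronic energy above the reactant at its lowest located minimum at ωB97X-D/def2-SVP//B3LYP-D3(BJ)/def2-SVP in the gas phase. The next two levels share a basis set with each other, and the first of them yields a barrier that comes to 21.2 kcal/mol in electronic energy above the reactant at its lowest located minimum at PBE0-D3(BJ)/def2-TZVP//B3LYP-D3(BJ)/def2-SVP in the gas phase. The second of the pair brings a barrier that comes to 25.3 kcal/mol in electronic energy above the reactant at its lowest located minimum at ωB97M-V/def2-TZVP//B3LYP-D3(BJ)/def2-SVP in the gas phase. The last level carries a basis set of its own, and there the step has a barrier that comes to 26.4 kcal/mol in electronic energy above the reactant at its lowest located minimum at M06-2X/6-31G(d)//B3LYP-D3(BJ)/def2-SVP in the gas phase.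

What about the energy between the two sides of the reaction? The optimisation's own level starts the series with a reaction energy that comes to 10.4 kcal/mol in electronic energy between the separate, relaxed molecules of the two sides at B3LYP-D3(BJ)/def2-SVP in the gas phase. Next stands a reaction energy that comes to 11.9 kcal/mol in electronic energy between the separate, relaxed molecules of the two sides at ωB97X-D/def2-SVP//B3LYP-D3(BJ)/def2-SVP in the gas phase. The pair with the shared basis set has a reaction energy that comes to 10.7 kcal/mol in electronic energy between the separate, relaxed molecules of the two sides at PBE0-D3(BJ)/def2-TZVP//B3LYP-D3(BJ)/def2-SVP in the gas phase. Its second member has a reaction energy that comes to 8.9 kcal/mol in electronic energy between the separate, relaxed molecules of the two sides at ωB97M-V/def2-TZVP//B3LYP-D3(BJ)/def2-SVP in the gas phase. The series closes with a reaction energy that comes to 14.6 kcal/mol in electronic energy between the separate, relaxed molecules of the two sides at M06-2X/6-31G(d)//B3LYP-D3(BJ)/def2-SVP in the gas phase.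

How large is each difference in the barrier, counted against the level of the optimisation? Taking the levels once more in the same order, going from B3LYP-D3(BJ)/def2-SVP to ωB97X-D/def2-SVP//B3LYP-D3(BJ)/def2-SVP, in electronic energy in the gas phase, raises the barrier, counted from the reactant at its lowest located minimum, by 2.9 kcal/mol. For the next one, going from B3LYP-D3(BJ)/def2-SVP to PBE0-D3(BJ)/def2-TZVP//B3LYP-D3(BJ)/def2-SVP, in electronic energy in the gas phase, raises the barrier, counted from the reactant at its lowest located minimum, by 2.5 kcal/mol. Beside it, going from B3LYP-D3(BJ)/def2-SVP to ωB97M-V/def2-TZVP//B3LYP-D3(BJ)/def2-SVP, in electronic energy in the gas phase, raises the barrier, counted from the reactant at its lowest located minimum, by 6.6 kcal/mol. And for the last, going from B3LYP-D3(BJ)/def2-SVP to M06-2X/6-31G(d)//B3LYP-D3(BJ)/def2-SVP, in electronic energy in the gas phase, raises the barrier, counted from the reactant at its lowest located minimum, by 7.7 kcal/mol.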